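We have two molecules on the board, `COC(=O)[N:3]=[N+:5]=[N-:6]` and `C/[CH:8]=[CH:4]/C1OCCO1`, and they are the starting point of both paths we want to look at. Let us read them slowly. The azide carries a methoxycarbonyl group on N3, and its chain runs on through N5 to N6. The alkene has C4 and C8 joined by a double bond, with a methyl group on C8 and a dioxolane ring on C4. Each end of the nitrogen chain has to meet one carbon, and there are two ways of pairing them.

Path 2 is drawn as `COC(=O)[N:3]=[N+:5]=[N-:6].C/[CH:8]=[CH:4]/C1OCCO1>>COC(=O)[N:3]1[N:5]=[N:6][C@@H:8](C)[C@@H:4]1C1OCCO1`. Here N3-C4 forms and N6-C8 forms. Path 1 is drawn as `COC(=O)[N:3]=[N+:5]=[N-:6].C/[CH:8]=[CH:4]/C1OCCO1>>COC(=O)[N:3]1[N:5]=[N:6][C@H:4](C2OCCO2)[C@H:8]1C`. Here N3-C8 forms and N6-C4 forms. The same atoms are involved, and on both paths C4-C8 drops to a single bond, N3-N5 drops to a single bond, and a five-membered ring closes. What differs is the neighbour of N3 in the new ring: the carbon with the dioxolane ring on path 2, the carbon with the methyl group on path 1. That leaves us three questions. How far have the new bonds come at each saddle point? How high is each barrier? And where do the two transition states differ from each other?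

We will read charges as well as distances, and the charges are IAO charges and the bond orders are of Wiberg's kind, in the IAO basis, at B3LYP-D3(BJ)/def2-SVP. Let us walk path 2 to its saddle point, where the reacting atoms form a ring of five atoms. The optimised structure has N3-C4 at 2.15 Å and N6-C8 at 2.14 Å at the transition state of path 2. N3-C4 at the transition state of path 2, 2.15 Å, and N6-C8, 2.14 Å, are about the same. Now the same walk along path 1, where the reacting atoms again form a ring of five atoms. In the calculation this saddle point has N3-C8 at 2.20 Å and N6-C4 at 2.17 Å at the transition state of path 1. How far along is each structure on its way to the ring? The transition state is early in both paths.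

Now for the energies of these two structures. Energies are given in electronic energy at ωB97M-V/def2-TZVP//B3LYP-D3(BJ)/def2-SVP in the gas phase and a barrier is counted from the separated molecules, unless something else is named. Both paths share their starting molecules, and the two barriers can stand next to each other directly. Placed like that, from path 1 to path 2 the barrier in electronic energy above the separated molecules at ωB97M-V/def2-TZVP//B3LYP-D3(BJ)/def2-SVP in the gas phase goes up by 1.4 kcal/mol, from 19.7 kcal/mol to 21.1 kcal/mol. For the verdict, path 1 is favoured over path 2, of the paths computed.

What sets the two transition states apart? We take the atoms one group at a time, beginning with the two nitrogens that take up the new bonds. The two paths are about the same in the charge on N3 and the charge on N6, all at the transition state. That turns us to the two alkene carbons, each of which has changed its nitrogen partner from one path to the other. The calculation has C4 with a charge of -0.10 e at the transition state of path 2 and C8 with a charge of -0.12 e. Beside them stand C4 with a charge of -0.18 e at the transition state of path 1 and C8 with a charge of -0.04 e.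

Then the ring products, drawn at the right of each reaction above. What lies between them? The reaction energy in electronic energy between the separate, relaxed molecules of the two sides at ωB97M-V/def2-TZVP//B3LYP-D3(BJ)/def2-SVP in the gas phase on path 2, -33.8 kcal/mol, is higher than that on path 1, -35.0 kcal/mol. For the two saddle points there is a second pair of barriers, and the barrier in electronic energy above the separated molecules at B3LYP-D3(BJ)/def2-SVP in the gas phase on path 1, 12.2 kcal/mol, and that on path 2, 13.2 kcal/mol, are about the same.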